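The problem as it is set concerns the addition `C[C:9](O)=[O:5].C[CH:4](N)O>>C[C:9](O)([OH:5])[C:4](C)(N)O`, in which `C[C:9](=[O:5])O` and `C[CH:4](N)O` give the single product `C[C:4](N)(O)[C:9](C)(O)[OH:5]`. How high is the barrier, and how long are C4-C9, H4-O5 and C4-H4 at the transition state? On the convention of the answer: energies are given in electronic energy at B3LYP-D3/TZVP in the gas phase, unless something else is named, and a barrier is counted from the separate reactants, each as the data set optimised it on its own. The saddle point and the energies, at B3LYP-D3/TZVP, come from the RGD1 data set, which assigned the saddle point to this reaction with a trained classifier and reports no path followed from it at a DFT level; ours, on the data set's geometries, are the bond orders and charges, at B3LYP-D3(BJ)/def2-SVP.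

The solution begins with the drawn structures. In the reactants H4 is bonded to C4, a carbon that also bears a methyl group, an amino group and a hydroxyl group. C9 is the carbonyl carbon of the acid, with a methyl group, a hydroxyl group and the doubly bonded O5. In the product C4 is bonded to C9, and O5 carries the former H4 as a hydroxyl oxygen. Three bonds therefore change as drawn: C4-C9 forms, H4-O5 forms, and C4-H4 breaks. The carbonyl bond C9-O5 drops to a single bond. The four reacting atoms C4, H4, O5 and C9 form a ring of four atoms at the transition state, and there is only one saddle point to characterise.

What would one expect from the structures alone? The forecaster reasoned that the lone pairs of the amino and hydroxyl groups on C4 should make H4 hydridic and should stabilise positive charge at C4. It argued that the hydroxyl group on C9 would make that carbon a weaker electrophile than an aldehyde or ketone carbon. The forecaster thought that a four-membered arrangement would demand a large distortion with poor orbital alignment. The barrier was therefore expected to be high, softened by the groups on C4 and pushed up by the poor electrophile. For the geometry, the forecaster pictured a carbon-carbon contact that should exceed an ordinary single bond in length. It expected the carbon-hydrogen bond to be stretched beyond its resting length, with the hydrogen close to oxygen.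

The question of height comes next. For this case the calculation gives a 73.9 kcal/mol barrier in electronic energy at B3LYP-D3/TZVP in the gas phase (above the separate reactants, each as the data set optimised it on its own). On the barrier: the blind forecast of 48.0 kcal/mol for the barrier in electronic energy at B3LYP-D3/TZVP in the gas phase (above the separate reactants, each as the data set optimised it on its own) lies 25.9 kcal/mol under the calculated value. For the balance of the two sides the calculation gives a reaction energy in electronic energy at B3LYP-D3/TZVP in the gas phase (between the molecules of the two sides, each as the data set optimised it on its own) that comes to -3.7 kcal/mol. The way back has a 77.6 kcal/mol reverse barrier in electronic energy at B3LYP-D3/TZVP in the gas phase (above the product as the data set optimised it on its own).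

The geometry of the four-membered ring is the second question. The saddle point shows lengths of 2.17 Å for C4-C9 and 1.23 Å for H4-O5 and 1.50 Å for C4-H4 at the transition state. On the carbon-carbon distance: the forecast of 2.15 Å for C4-C9 is 0.02 Å shorter than the calculated value and counts as a hit. On the carbon-hydrogen distance: the forecast of 1.35 Å for C4-H4 is 0.15 Å shorter than the calculated value and counts as a hit.

How far has each bond changed in this one picture? A word on definitions is needed here: the charges are IAO charges and the bond orders are of Wiberg's kind, in the IAO basis, at B3LYP-D3(BJ)/def2-SVP on the data set's geometries. The calculation gives a bond order of 0.24 for C4-H4 at the transition state, and C4-H4 has made 75% of its change in bond order. For the two forming bonds, C4-C9 has made 36% of its change in bond order, and H4-O5 has made 41% of its change in bond order. Set against each other, the bond order of C4-C9 at the transition state, 0.33, and that of H4-O5, 0.36, are about the same. The carbonyl bond has a bond order of 1.11 for C9-O5 at the transition state. On the breaking bond and the carbon-carbon bond: at the transition state, C4-C9 is less advanced than C4-H4. On the two bonds to hydrogen: at the transition state, C4-H4 is further along than H4-O5. As an overall figure, on average the three forming and breaking bonds stand at 51% of their change in bond order at the transition state, and the transition state is central.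

The distribution of charge over the ring is the remaining question. The calculation assigns a charge of 0.13 e on C4 at the transition state and a charge of 0.33 e on H4. With H4 positive there, the calculation does not bear out the forecaster's expectation of a hydridic hydrogen. On the acid side it assigns a charge of -0.63 e on O5 and a charge of 0.50 e on C9.

The answer: a barrier of 73.9 kcal/mol in electronic energy at B3LYP-D3/TZVP in the gas phase (above the separate reactants, each as the data set optimised it on its own); C4-C9 at 2.17 Å and H4-O5 at 1.23 Å and C4-H4 at 1.50 Å at the transition state.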